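Start with what the forecaster had in front of it: the structures and the list of bonds that change. It could see no number from the calculation. You are in the same position now, so here is the reaction as drawn: `[cH:8]1c(C)cc[c:4](N(O)C(=O)/C=C/c2cc3ccccc3cc2)[cH:9]1.[CH3:3]>>C(=C\C(=O)N(O)[C:4]1[C@H:9]([CH:8]=C(C=C1)C)[CH3:3])/c1cc2ccccc2cc1`

What happens here is an addition of a small carbon radical to a ring carbon of a six-membered aromatic ring.

What can you read off the drawing? The substrate has a six-membered ring with a methyl group on one carbon and a nitrogen on C4. That nitrogen carries a hydroxyl group and a carbonyl group. C9 lies between C4 and C8, and the new bond C9-C3 forms there. In the product as drawn, C9-C4 and C8-C9 are single bonds, and C4 carries the unpaired electron.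

How high should the barrier be? The forecaster reasoned that attack at C9 would spread the unpaired electron over C4, C8 and the ring carbon para to C9. The forecaster thought the nitrogen beside C4 could help stabilise that spin through its lone pair and its carbonyl group. A twisted nitrogen should give only part of that help at the saddle point. The methyl radical should also have to pay for disturbing the aromatic ring. Joining two separate species should then cost further free energy, and the new soft motions of the transition state should offset part of that cost.

And how long should the forming bond be? The forecaster reasoned that the addition would release energy, so the transition state should be early and C9-C3 should be long.

Now for the calculation. In what comes next, counting starts at the separate molecules, in gas-phase free energy (298 K, 1 atm, Grimme's treatment of low modes). The neural network potential OrbMol v2 supplied the structures and energies.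

What separates the two sides? The calculation returns a reaction energy of -2.5 kcal/mol between the separate, relaxed molecules of both sides. And how high is the climb? You get a barrier of 20.1 kcal/mol. The blind guess of 16.0 kcal/mol for the barrier lies 4.1 kcal/mol under the calculated value. The barrier is that of one starting conformer.

Take the ring bonds around the attacked carbon next. The optimised structures give a C9-C4 length of 1.39 Å at the path's start beside C8-C9 at 1.38 Å in the path's first minimum. Next comes a C9-C4 distance of 1.41 Å at the transition state with C8-C9 of length 1.41 Å at the saddle. Then you reach a C9-C4 distance of 1.50 Å at the path's product end with C8-C9 of length 1.50 Å at the product end of the path.

What about the new bond? The methyl carbon sits at a C9-C3 distance of 1.55 Å at the end of the path. Set beside that is a C9-C3 distance of 2.21 Å at the transition state. The guess of 2.29 Å for C9-C3 is 0.08 Å longer than the calculated value. The potential mimics ωB97M-V/def2-TZVPD. A shift fitted to DFT on similar steps raised the energy of the separated reactants by four tenths of a kcal/mol.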